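What can be read off `C[N+:9](C)([O-:5])[CH2:4][CH2:6]C(F)(F)F` before any energy is known? N9 carries a formal positive charge, two methyl groups, the negatively charged O5 and the methylene carbon C4. Next to C4 stands C6, which bears H6 and the trifluoromethyl group. The products are `C[N:9](C)[OH:5]` and `FC(F)(F)[CH:6]=[CH2:4]`. In this step H6-O5 forms, H6-C6 breaks and C4-N9 breaks, while C6-C4 rises to a double bond.

How high would one place the saddle point from the structures alone? The forecaster reasoned that the oxide oxygen takes the hydrogen as a partly positive atom within a cyclic arrangement. It reasoned that the trifluoromethyl group on the neighbouring carbon should steady the negative character developing there, so the barrier should sit at the bottom of the range it assumed for eliminations of this kind. For the reaction energy, the forecaster thought the charge-separated starting material to be costly as an isolated molecule. It expected the new oxygen-hydrogen bond and the new double bond to repay the two bonds given up, so the step should release energy.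

A barrier means nothing until its convention is fixed: barriers are counted from the reactant at its lowest located minimum; unless something else is named they are given in electronic energy, in the gas phase, at ωB97M-V/def2-TZVP//B3LYP-D3(BJ)/def2-SVP. With that settled, the calculation finds a 21.1 kcal/mol barrier in electronic energy above the reactant at its lowest located minimum at ωB97M-V/def2-TZVP//B3LYP-D3(BJ)/def2-SVP in the gas phase. On the height of the saddle point, the blind forecast of 27.0 kcal/mol for the barrier in electronic energy above the reactant at its lowest located minimum at ωB97M-V/def2-TZVP//B3LYP-D3(BJ)/def2-SVP in the gas phase came out 5.9 kcal/mol too high. The blind forecast of -10.0 kcal/mol for the reaction energy in electronic energy between the separate, relaxed molecules of the two sides at ωB97M-V/def2-TZVP//B3LYP-D3(BJ)/def2-SVP in the gas phase came out 20.2 kcal/mol too low.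

What happens to the number once the nuclei are allowed to vibrate? With the vibrational ground level included, going from electronic energy to electronic energy with zero-point energy at B3LYP-D3(BJ)/def2-SVP in the gas phase lowers the barrier, counted from the reactant at its lowest located minimum, by 3.9 kcal/mol. The enthalpy of activation is the difference in heat content between saddle point and reactant, that is, the electronic energy with zero-point and thermal terms added on both sides. For this step it comes out as a 17.1 kcal/mol barrier in enthalpy above the reactant at its lowest located minimum at ωB97M-V/def2-TZVP//B3LYP-D3(BJ)/def2-SVP in the gas phase. Which figure speaks to a rate? The free energy does, and the harmonic treatment yields a 17.3 kcal/mol barrier in free energy (harmonic, 1 atm) above the reactant at its lowest located minimum at ωB97M-V/def2-TZVP//B3LYP-D3(BJ)/def2-SVP in the gas phase. Does the handling of soft vibrations matter here? Treating them separately leaves a 17.3 kcal/mol barrier in free energy (low modes after Grimme, 1 atm) above the reactant at its lowest located minimum at ωB97M-V/def2-TZVP//B3LYP-D3(BJ)/def2-SVP in the gas phase. And the standard state? Changing it, the computed value is a 17.3 kcal/mol barrier in free energy (low modes after Grimme, 1 M) above the reactant at its lowest located minimum at ωB97M-V/def2-TZVP//B3LYP-D3(BJ)/def2-SVP in the gas phase.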